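Student: I have this step, `C[Si](C)(C)C[CH2:2][C:7]Cl>>C[Si](C)(C)C/[CH:2]=[CH:7]\Cl`. Which bonds change, where on the path does the transition state lie, and how high is the barrier?

Tutor: Start with the bonds. H2-C7 has to form and H2-C2 has to break, and H2 is the one atom that changes its partner. Now count the neighbours of each carbon in your drawing. On the left, C7 is joined to C2 and to the chlorine atom and to nothing else. It is the carbene centre. C2 is joined to C7, to H2, to a second hydrogen and to the methylene carbon that carries the trimethylsilyl group. On the right, C7 holds C2, the chlorine atom and the former H2, and C2 holds C7, its second hydrogen and that methylene carbon. C2-C7 rises to a double bond. The silicon and its three methyl groups stay attached as they are in both drawings. The step drawn here, read from left to right, is a 1,2-shift of hydrogen in a singlet carbene.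

Two things are open, then: the place of the transition state and the height of the barrier. We take them one at a time as we walk from the reactant end of the path to the product end. For the walk we need two conventions. Barriers are counted from the minimum at the reactant end of the path; unless something else is named they are given in electronic energy, in the gas phase, at B3LYP-D3(BJ)/def2-SVP. The bond orders are of Wiberg's kind, in the IAO basis and the charges are IAO charges.

Start by watching H2 between its two carbons, C7 on one side and C2 on the other: at 24% of the stretch of the path in which the bonds change the electronic energy at B3LYP-D3(BJ)/def2-SVP in the gas phase is 3.6 kcal/mol above the minimum at the reactant end of the path, with H2-C7 at 1.55 Å (bond order 0.23), H2-C2 at 1.18 Å (0.67).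

Where does the transition state lie? The transition state lies at 40% of the stretch of the path in which the bonds change. How high does the path go there? The calculation gives a barrier in electronic energy above the minimum at the reactant end of the path at B3LYP-D3(BJ)/def2-SVP in the gas phase that comes to 4.8 kcal/mol, and beside it stands a barrier in electronic energy above the minimum at the reactant end of the path at ωB97M-V/def2-TZVP//B3LYP-D3(BJ)/def2-SVP in the gas phase that comes to 4.2 kcal/mol.

How far have H2-C7 and H2-C2 changed in bond order at the transition state? The two forming and breaking bonds have made 37% of their change in bond order at the transition state, on average: by that measure (under 40% early, over 60% late) it is early; where it lies on the way, in per cent of the stretch, is another measure. The path runs in one stage.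

Now go on along the path and look at H2 again, with C7 and C2 on either side of it: at 81% of the stretch of the path in which the bonds change the electronic energy at B3LYP-D3(BJ)/def2-SVP in the gas phase is 12.6 kcal/mol below the minimum at the reactant end of the path, with H2-C7 at 1.17 Å (bond order 0.82), H2-C2 at 1.62 Å (0.11). The point at 81% of that stretch is not the path's end: its energy stands 51.7 kcal/mol above the minimum at the product end of the path. The step as a whole has a -64.3 kcal/mol reaction energy in electronic energy between the minima at the two ends of the path at B3LYP-D3(BJ)/def2-SVP in the gas phase.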